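Before anything else, what sits on the atoms that will react? In `O=[C:3]=[CH:2]Br`, `O=[C:3]=[CH:2]Cl`, `O=[C:3]=[CH:2]F` and `C[CH:2]=[C:3]=O`, a terminal carbon, C2, is joined by a double bond to the central carbon C3, and C3 has a double bond to oxygen. C2 bears one hydrogen and one further group, and that group is the only thing that differs between the members. The partner never changes. It is `[O:1]=[CH:5]CC1CCCC1`, an aldehyde whose carbon C5 carries one hydrogen and a methylene link to a cyclopentane ring, and whose oxygen is O1.

For the bromo member the whole change reads `O=[C:3]=[CH:2]Br.C1CCC(C[CH:5]=[O:1])C1>>O=[C:3]1[C@@H:2](Br)[C@@H:5](CC2CCCC2)[O:1]1`. The other three members are drawn the same way, with their own group on C2. Two bonds form, C2-C5 and C3-O1. C2-C3 drops to a single bond, and C5-O1 drops to a single bond. Each product, such as `O=C1O[C@H](CC2CCCC2)[C@@H]1Br`, is drawn as a four-membered lactone ring of one oxygen and three carbons, with the varying group still on its ring carbon.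

As drawn, the members fall into two sets. In the bromo, chloro and fluoro members a halogen atom is bonded directly to C2, and in the methyl member a carbon atom is. In all four, the group stands on a reacting atom and right next to C3. The drawing tells us what must change. It cannot tell us what the change costs, or how the group on C2 bears on that cost. For that, a barrier is needed for each member.

What should the group on C2 do? The forecaster reasoned that the barrier would depend on how well that group tolerated negative charge on C2 and on how electrophilic it made C3. The forecaster expected that a halogen would pull density out of the cumulated system. It reasoned that C3 would then be a better acceptor for O1 and that C2 would bear the charge more easily. The forecaster expected a methyl group to do the opposite by donating density. Among the halogens, the heavier ones should do best. The forecaster argued that the bromo and chloro groups would accommodate an adjacent charge through polarizability and low-lying empty orbitals. The forecaster thought that the fluoro group would repel the charge on C2 with its lone pairs. It reasoned that back-donation from that group would partly offset the electrophilicity of C3. The forecaster concluded that the bromo member should have the lowest barrier. The chloro member should stand slightly above it, the fluoro member clearly higher and the methyl member highest.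

A sceptic first asks what any energy counts, and from where. Here barriers are counted from the complex of the two partners; unless something else is named they are given in electronic energy, in the gas phase, at ωB97M-V/def2-TZVP//B3LYP-D3(BJ)/def2-SVP.

How high is each barrier, and in what order do the members stand?

The blind forecast that the barriers would rise in the order the bromo member, the chloro member, the fluoro member and the methyl member does not hold: in rising order of the barrier in electronic energy above the complex of the two partners at ωB97M-V/def2-TZVP//B3LYP-D3(BJ)/def2-SVP in the gas phase: the fluoro member, 17.6 kcal/mol; the chloro member, 21.2 kcal/mol; the bromo member, 22.6 kcal/mol; the methyl member, 28.1 kcal/mol.

How wide is that spread, and does it rest on one functional alone? The series has a range of 10.5 kcal/mol between the lowest and the highest value of the barrier in electronic energy above the complex of the two partners at ωB97M-V/def2-TZVP//B3LYP-D3(BJ)/def2-SVP in the gas phase in the series. Beside it stands a range of 10.4 kcal/mol between the lowest and the highest value of the barrier in electronic energy above the complex of the two partners at B3LYP-D3(BJ)/def2-SVP in the gas phase in the series.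

A barrier by itself says nothing about what changes along with it. The sensible course is to ask about one quantity at a time, beginning with the geometry of the saddle point.

Where do the atoms stand at that point? The distance to read is C3-O1. In rising order of the length of C3-O1 at the transition state: the methyl member, 1.77 Å, and the bromo member, 1.78 Å, and the chloro member, 1.78 Å, about the same; the fluoro member, 1.84 Å. And what of C2-C5, the other new bond? The optimised structures have C2-C5 measuring 2.38 Å at the transition state of the fluoro member and C2-C5 measuring 2.32 Å at the transition state of the bromo member. Alongside them come C2-C5 measuring 2.35 Å at the transition state of the methyl member and C2-C5 measuring 2.35 Å at the transition state of the chloro member.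

A distance tells where the atoms are, and it leaves open how much bonding exists at that distance. Answering that takes a bond order, and the bond orders are of Wiberg's kind, in the IAO basis, at B3LYP-D3(BJ)/def2-SVP. The two forming bonds have made 34% of their change in bond order on average at the transition state of the bromo member, and the two forming bonds have made 33% of their change in bond order on average at the transition state of the chloro member. Likewise, the two forming bonds have made 30% of their change in bond order on average at the transition state of the fluoro member, and the two forming bonds have made 36% of their change in bond order on average at the transition state of the methyl member. The transition state is early in all four members.

Could an average conceal an imbalance between the two bonds? The synchronicity is the quantity that speaks to how evenly they change. The calculation finds a synchronicity of 0.82 at the transition state of the bromo member and a synchronicity of 0.78 at the transition state of the chloro member. The remaining pair has a synchronicity of 0.81 at the transition state of the fluoro member and a synchronicity of 0.83 at the transition state of the methyl member.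

One quantity is still open, and it belongs to the minima and not to the saddle point. Now the reaction energies. In rising order of the reaction energy in electronic energy between the minima at the two ends of the path at ωB97M-V/def2-TZVP//B3LYP-D3(BJ)/def2-SVP in the gas phase: the fluoro member, -39.6 kcal/mol; the chloro member, -33.9 kcal/mol; the bromo member, -32.3 kcal/mol; the methyl member, -28.8 kcal/mol. Does the reaction energy go along with the barrier here?

Among the four members, the reaction energy between the minima at the two ends of the path rises with the barrier in electronic energy above the complex of the two partners at ωB97M-V/def2-TZVP//B3LYP-D3(BJ)/def2-SVP in the gas phase.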